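Notes to self, the step as drawn: `C[C@@H]1[C@@H](C(F)(F)F)[C@H:3]2[CH:1]=[N:2][C@:4]1(C)[N:5]=[N:8]2>>C[C@@H]1[C@@H](C(F)(F)F)[CH:3]=[CH:1][N:2]=[C:4]1C.[N:8]#[N:5]`. The step drawn here, read from left to right, is a retro-Diels-Alder loss of dinitrogen from the bicyclic adduct of an azine and an alkene. C3 carries one hydrogen, and its unlabelled ring neighbour carries the trifluoromethyl group and a hydrogen. C4 carries a methyl group, and its unlabelled ring neighbour carries a second methyl group and a hydrogen. C3 and C4 are the two bridgeheads of the reactant `C[C@@H]1[C@@H](C(F)(F)F)[C@H:3]2[CH:1]=[N:2][C@:4]1(C)[N:5]=[N:8]2`. Three two-atom bridges link them: C1 and N2, joined by a double bond; N5 and N8, joined by a double bond; and the two unlabelled carbons, joined by a single bond. C4-N5 and N8-C3 break, and N5-N8 rises to a triple bond in dinitrogen, `N#N`. C1-N2 drops to a single bond. The other product, `C[C:4]1=[N:2][CH:1]=[CH:3][C@H](C(F)(F)F)[C@H]1C`, is a six-membered ring with C3-C1 and C4-N2 as its new double bonds; C3 and C1 now bear one hydrogen each on an alkene unit, and C4 is now an imine carbon bearing its methyl group. The geometries come from B3LYP-D3(BJ)/def2-SVP; the barriers, electronic energies in the gas phase, count from the reactant at its lowest located minimum. Between B3LYP-D3(BJ)/def2-SVP and B3LYP-D3(BJ)/def2-TZVP this step's barrier moves by -1.4 kcal/mol: from 6.8 kcal/mol to 5.4 kcal/mol. In its class, 376 steps computed alike, the same change comes to -1.3 kcal/mol in the median and to between -1.5 kcal/mol and -1.1 kcal/mol in eight of ten: this step lies inside that span. What carries over to a next step computed alike is the barrier at B3LYP-D3(BJ)/def2-SVP plus the class's median, with an allowance of 0.2 kcal/mol, as an estimate of the barrier at B3LYP-D3(BJ)/def2-TZVP: of the steps counted, eight of ten or more bear that out. With nothing added this step's barriers at B3LYP-D3(BJ)/def2-SVP and at B3LYP-D3(BJ)/def2-TZVP lie 1.4 kcal/mol apart; the class's median added gives a sum of 5.5 kcal/mol, 0.1 kcal/mol away: within the allowance. This step is itself among the 376 steps counted.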